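The forecaster's first thought, on seeing `C[CH:4](O)[N:7]=[C:8]=O` drawn beside `CC1(O)NC1=O`, was of a hydrogen that would have to move between two neighbouring atoms. Let me take you through that reasoning, and then through the calculation.

Look at the drawing yourself. C4 carries a methyl group, a hydroxyl group, the hydrogen H4 and the nitrogen N7 of the isocyanate group. In the product C4, N7 and C8 make up a ring of three atoms, and the former H4 sits on N7. Which bonds have to change for that? C4-C8 forms, N7-H4 forms and C4-H4 breaks. The reacting atoms H4, C4, N7 and C8 close a ring of four atoms at the transition state.

The forecaster reasoned that a hydrogen passing between adjacent atoms through so tight an arrangement would have poor orbital overlap. It expected this shift to be the main part of the cost. The forecaster thought that the hydroxyl and methyl groups on the carbon would soften the cost somewhat. Even so, the forecaster concluded that the barrier would be very high. What did it picture for the geometry? The forecaster expected the new carbon-carbon bond to be on its way but still long at the top of the path. The breaking bond to hydrogen should, in the forecaster's view, be stretched substantially beyond its resting length, and the nitrogen was thought to be drawing the hydrogen toward itself already. The forecaster judged that the small product ring would lie high in energy above the open reactant. From that it inferred that the transition state would look like the product.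

Now to the calculation, and geometry comes before energy. How long is the new carbon-carbon bond at the top? The optimised saddle point has a C4-C8 distance of 1.55 Å at the transition state, to be set beside a C4-C8 distance of 1.50 Å at the product end of the path. On this length, the blind forecast of 1.98 Å for C4-C8 at the transition state was 0.43 Å too long.

Next you ask about the hydrogen. It starts from a C4-H4 distance of 1.10 Å at the reactant end of the path, and the saddle point shows a C4-H4 distance of 1.21 Å at the transition state. The forecast of 1.40 Å for C4-H4 was 0.19 Å too long. On the nitrogen side the computed structure has an N7-H4 distance of 1.39 Å, against an N7-H4 distance of 1.02 Å at the product end of the path. What moves as the system crosses the top? The saddle point carries a single imaginary frequency of 1165i cm-1, and of the stretching of the three forming and breaking bonds in the imaginary mode, N7-H4 makes up 75%.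

How high is the climb? A word on conventions: energies are given in electronic energy at ωB97M-V/def2-TZVP//B3LYP-D3(BJ)/def2-SVP in the gas phase, unless something else is named, and a barrier is counted from the minimum at the reactant end of the path. The calculation finds an 83.3 kcal/mol barrier in electronic energy above the minimum at the reactant end of the path at ωB97M-V/def2-TZVP//B3LYP-D3(BJ)/def2-SVP in the gas phase. For the height, then, the blind forecast of 65.0 kcal/mol for the barrier in electronic energy above the minimum at the reactant end of the path at ωB97M-V/def2-TZVP//B3LYP-D3(BJ)/def2-SVP in the gas phase was 18.3 kcal/mol too low. The other end of the path lies at a reaction energy of 32.2 kcal/mol in electronic energy between the minima at the two ends of the path at ωB97M-V/def2-TZVP//B3LYP-D3(BJ)/def2-SVP in the gas phase.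

How far has each bond come at the top? You need one more convention here: the bond orders are of Wiberg's kind, in the IAO basis and the charges are IAO charges, at B3LYP-D3(BJ)/def2-SVP. For the carbon-carbon bond, C4-C8 has made 88% of its change in bond order at the transition state. For the two bonds to hydrogen, N7-H4 has made 36% of its change in bond order, and C4-H4 has made 40% of its change in bond order. Over all three, the three forming and breaking bonds have made 55% of their change in bond order on average. That brings you to where the saddle point stands on the path: the blind forecast that the transition state would be late does not hold: the transition state is central.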